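`C[N+:1](C)([O-:9])[CH2:3][C:6]#[C:4]c1cccc(Cl)c1`

You have two bonds in front of you in this step: C4-O9 has to be made and C3-N1 has to be broken. Look at the drawing: `C[N+:1](C)([O-:9])[CH2:3][C:6]#[C:4]c1cccc(Cl)c1>>C[N:1](C)[O:9][C:4](c1cccc(Cl)c1)=[C:6]=[CH2:3]`. The step drawn here, read from left to right, is a [2,3] shift of propargylamine N-oxides to O-allenyl hydroxylamines.

What do you have on the left? An amine oxide: N1 bears two methyl groups, the methylene carbon C3 and O9, with a formal positive charge on N1 and a formal negative charge on O9. From C3 the chain runs on through C6 to C4, and C4 carries a phenyl ring with a chlorine meta to that attachment. And on the right? A neutral hydroxylamine: N1 holds its two methyl groups and O9, and O9 sits on C4. Which bonds change? C4-O9 forms, joining the oxygen to the carbon that bears the ring. C3-N1 breaks, leaving C3 as a terminal methylene group. Along the chain, C6-C3, single on the left, rises to a double bond, and C4-C6, triple on the left, is drawn double on the right. C6 stands between two double bonds as the centre of an allene.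

The geometries come from B3LYP-D3(BJ)/def2-SVP and stay the same at both levels; the comparison is of electronic energies in the gas phase; reaction energies are differences between the reactant and the product, each at its lowest located minimum. For this step the calculation gives a reaction energy of -19.8 kcal/mol at B3LYP-D3(BJ)/def2-SVP and of -13.6 kcal/mol at B3LYP-D3(BJ)/def2-TZVP, a shift of +6.2 kcal/mol. Among the 36 steps counted for this class, the shift has a median of +4.8 kcal/mol, eight of ten from +4.1 kcal/mol to +6.2 kcal/mol; this step, one of those counted, lies at the upper end of that span. Given a further step of the class, the class's rule gives that step's reaction energy at B3LYP-D3(BJ)/def2-TZVP as the one at B3LYP-D3(BJ)/def2-SVP plus 4.8 kcal/mol; 1.4 kcal/mol is the margin (how far that span reaches from its median); the margin tells how well the one level can stand in for the other in this class, not how accurate either is. Applied to this step, the rule turns -19.8 kcal/mol into -15.0 kcal/mol (plus 4.8 kcal/mol), against -13.6 kcal/mol at B3LYP-D3(BJ)/def2-TZVP, a gap of 1.4 kcal/mol, inside the margin; the rule aside, 6.2 kcal/mol separates the value at B3LYP-D3(BJ)/def2-SVP from the value at B3LYP-D3(BJ)/def2-TZVP.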